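`[H]/N=[C:8](/C)[C:4](=[O:2])[CH:1]=C`

Notes to self, starting from the drawing: the reacting carbons are C4, C8 and C1, and C4 is the carbonyl carbon between the other two, double-bonded to O2. On one side of it stands C8, an imine carbon that carries a methyl group and a double bond to a nitrogen with its hydrogen. On the other side stands C1, a vinyl carbon with one hydrogen and a double bond to a methylene end. The reaction as drawn: `[H]/N=[C:8](/C)[C:4](=[O:2])[CH:1]=C>>[O+:2]#[C-:4].[H]/N=[C:8](/C)[CH:1]=C`. A class here gathers steps in which the same bonds change; in this step a carbon-carbon bond forms, two carbon-carbon bonds break and a carbon-oxygen double bond becomes a triple bond; its fellow members are steps that start from one molecule, from two public data sets, recomputed here. For the class it counts which bonds change and which of them share an atom, nothing else in the molecule; no member has more than 10 non-hydrogen atoms. The reactant is one open-chain molecule, and two molecules come out of it. C4-C8 breaks and C4-C1 breaks. C4 and O2 leave the chain as carbon monoxide, `[C-:4]#[O+:2]`, drawn with a formal negative charge on C4 and a formal positive charge on O2. C4-O2 rises to a triple bond. C8-C1 forms, the new bond of `[H]/N=C(/C)C=C`, where the carbon-nitrogen and carbon-carbon double bonds now stand on neighbouring carbons. At the saddle point three of the four labelled atoms form a ring and the other lies outside it. Geometries from B3LYP-D3(BJ)/def2-SVP; on them electronic energies in the gas phase, barriers from the minimum at the reactant end of the path. 81.6 kcal/mol at B3LYP/def2-SVP, 81.2 kcal/mol at B3LYP-D3(BJ)/def2-SVP: this step's barrier moves by -0.4 kcal/mol between the two. Among the 37 steps of its class computed alike the median move is -0.8 kcal/mol; between -1.5 kcal/mol and 0.0 kcal/mol lie eight of ten: this step lies inside that span. The barrier at B3LYP-D3(BJ)/def2-SVP of a next step computed alike is estimated by its barrier at B3LYP/def2-SVP with the class's median added, give or take 0.8 kcal/mol: it held in eight of ten or more of these steps. With nothing added this step's barriers at B3LYP/def2-SVP and at B3LYP-D3(BJ)/def2-SVP lie 0.4 kcal/mol apart; adding the median gives 80.8 kcal/mol and leaves 0.4 kcal/mol: within the allowance. The 37 steps counted include this step.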